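Note to self on one swapped group. The two reactants are `Cl[C:2][CH2:4]C1CCCC1` and `c1ccc(O[CH2:4][C:2][Cl:1])cc1`. Both share the same core: C2 bears chlorine, has no hydrogen as drawn and is bonded to C4, while C4 bears H4, a second hydrogen and the group that varies. In the cyclopentyl member, C4 is joined to a carbon of the cyclopentyl ring. In the phenoxy member, C4 is joined to an oxygen, and that oxygen carries the phenyl ring.

Drawn as reactions, they are `Cl[C:2][CH2:4]C1CCCC1>>Cl/[CH:2]=[CH:4]/C1CCCC1` and `c1ccc(O[CH2:4][C:2][Cl:1])cc1>>c1ccc(O/[CH:4]=[CH:2]/[Cl:1])cc1`. H4 moves across to the neighbouring carbon: H4-C2 forms, H4-C4 breaks and C4-C2 rises to a double bond. The varied group therefore stands directly on an atom that loses a bond, and one atom away from the atom that takes up the hydrogen.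

Open questions for this pair: how high is each barrier once the group on C4 is swapped? How far has each bond come at each transition state? How evenly do the bonds change, and where does each step end?

Barriers come in here. Unless something else is named, barriers are counted from the minimum at the reactant end of the path and given in electronic energy, in the gas phase, at ωB97M-V/def2-TZVP//B3LYP-D3(BJ)/def2-SVP. For the swap on C4, from the cyclopentyl member to the phenoxy member the barrier in electronic energy above the minimum at the reactant end of the path at ωB97M-V/def2-TZVP//B3LYP-D3(BJ)/def2-SVP in the gas phase goes up by 1.8 kcal/mol, from 8.6 kcal/mol to 10.4 kcal/mol.

Now the two transition states, one bond at a time. The bond orders are of Wiberg's kind, in the IAO basis, at B3LYP-D3(BJ)/def2-SVP. The group stands on C4. The next bond to ask about is H4-C4, the one that breaks at that carbon. The share of its change in bond order that H4-C4 has made at the transition state of the cyclopentyl member, 47%, is larger than that at the transition state of the phenoxy member, 40%.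

Then the other end of the hydrogen's move, at the carbon bearing chlorine, where H4-C2 forms. The share of its change in bond order that H4-C2 has made at the transition state of the phenoxy member, 36%, is smaller than that at the transition state of the cyclopentyl member, 45%. Within the phenoxy member, at the transition state of the phenoxy member, H4-C4 and H4-C2 are about equally far along.

Next, both of these bonds at once. The mean share of their change in bond order that the two forming and breaking bonds have made at the transition state of the cyclopentyl member, 46%, is larger than that at the transition state of the phenoxy member, 38%. As for position along the path, the transition state of the cyclopentyl member is central, and the transition state of the phenoxy member is early.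

How evenly do the two bonds change in each member? The synchronicity at the transition state of the cyclopentyl member, 0.97, and that at the transition state of the phenoxy member, 0.95, are about the same.

And where does each step end? The reaction energy in electronic energy between the minima at the two ends of the path at ωB97M-V/def2-TZVP//B3LYP-D3(BJ)/def2-SVP in the gas phase for the cyclopentyl member, -58.1 kcal/mol, and that for the phenoxy member, -58.4 kcal/mol, are about the same.

A second pair of barriers belongs in these notes. One is a barrier of 9.5 kcal/mol in electronic energy above the minimum at the reactant end of the path at B3LYP-D3(BJ)/def2-SVP in the gas phase for the cyclopentyl member. The other is a barrier of 9.5 kcal/mol in electronic energy above the minimum at the reactant end of the path at B3LYP-D3(BJ)/def2-SVP in the gas phase for the phenoxy member.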